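In `C[C@@H:1]1[CH:7]=[C:8](c2ccoc2)[O:6]1>>C/[CH:1]=[CH:7]/[C:8](c1ccoc1)=[O:6]`, O6-C1 is the one bond that has to break, and no bond has to be made between atoms that start out apart. The remaining work lies among atoms that stay joined: O6-C8 rises to a double bond, C7-C1 rises to a double bond, and C8-C7 drops to a single bond.

The reactant, `C[C@@H]1C=C(c2ccoc2)O1`, is a four-membered ring of three carbons and one oxygen, with one double bond inside the ring. With its labels, `C[C@@H:1]1[CH:7]=[C:8](c2ccoc2)[O:6]1`, the ring can be followed from C1 through C7 and C8 to O6 and back to C1. C1 is the saturated ring carbon: it carries a methyl group and one hydrogen, and it is drawn as a stereocentre. C7 carries one hydrogen and no other group. C8 carries a furan ring, attached through a furan carbon that has no bond to the furan oxygen. O6 has no substituent; its two neighbours are C1 and C8.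

The product, `C/[CH:1]=[CH:7]/[C:8](=[O:6])c1ccoc1`, is an isomer of the reactant, an open-chain enone in which the furan is the one ring that remains. The methyl group stays on C1, which is now an alkene carbon and no longer a stereocentre. C7 keeps its hydrogen and is the second alkene carbon. C8 keeps the furan ring and is now the carbonyl carbon, with O6 as the carbonyl oxygen. The methyl group therefore ends up at one end of the chain, and the furan ring sits directly on the ketone at the other. The alkene is drawn in the (E) form, with the methyl group and the carbonyl carbon on opposite sides. The furan ring is drawn identically on both sides of the arrow.

A card of this reaction's class is counted over 54 reactions that we have computed ourselves, each with a path that joins its two ends; each is, as drawn, a four-electron ring opening of a 2H-oxete; all of them are computed here along the path that forms the new stereogenic double bond in the (E) form, start from a 2H-oxete with two groups, at least one of them a methyl group, and have 10 to 16 non-hydrogen atoms in all; this reaction, of which the same holds, is not among them. The level is ωB97M-V/def2-TZVP//B3LYP-D3(BJ)/def2-SVP in the gas phase, the energies are electronic, and a barrier counts from the minimum at the reactant end of the path. The card's median barrier, 24.9 kcal/mol, serves as the estimate for this reaction; eight of ten of the card's barriers lie between 18.9 kcal/mol and 26.8 kcal/mol. With each member left out in turn, the median of the others misses its barrier by 2.8 kcal/mol on the mean and comes within two kcal/mol for 56% of them. For this reaction the calculation gives a barrier of 25.2 kcal/mol. That lies inside the span of the card's middle eight tenths. The estimate came out 0.3 kcal/mol too low, a miss smaller than the card's mean error of 2.8 kcal/mol. At the saddle point, for O6-C1 the card's middle eight tenths run from 1.96 Å to 2.07 Å; the median of all, 1.98 Å, is the estimate; the calculated length, 1.96 Å, lies 0.02 Å from it. By how far its bonds have changed, this is a central transition state.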